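`C[C:7]#[N+:2][O-:5].O=C1C=CC(=O)[CH:4]=[C:9]1F`

Notes to self, nitrile oxide plus fluoroquinone. Bonds to be made: C7-C9 forms and O5-C4 forms. Nothing on the list is marked as breaking outright. Written out, the whole thing is `C[C:7]#[N+:2][O-:5].O=C1C=CC(=O)[CH:4]=[C:9]1F>>C[C:7]1=[N:2][O:5][C@H:4]2C(=O)C=CC(=O)[C@@:9]12F`.

Reading the structures. The first partner is `C[C:7]#[N+:2][O-:5]`: a methyl group on C7, C7 triply bonded to N2, and N2 singly bonded to O5, with a formal plus on N2 and a formal minus on O5. The second partner is `O=C1C=CC(=O)[CH:4]=[C:9]1F`: a six-membered ring with two carbonyl groups and two ring double bonds. C9 carries the fluorine, C4 carries a hydrogen, and the two are joined by one of those double bonds. In the product `C[C:7]1=[N:2][O:5][C@H:4]2C(=O)C=CC(=O)[C@@:9]12F` the atoms C7, N2, O5, C4 and C9 make up a new five-membered ring fused onto the six-membered one, so C9 ends up bearing the fluorine, C7, C4 and a carbonyl carbon. As drawn, C7-N2 drops to a double bond and C9-C4 drops to a single bond. The formal charges on N2 and O5 are gone in the product. The other ring double bond and both carbonyl groups are drawn the same on both sides.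

Questions to carry along the path. Does it go in a single stage or is there a stop in between? Where on the path does the transition state lie? How high is the top? How long are the two new bonds at the top, and how long near the product end?

Conventions, stated once. For energies, barriers are counted from the complex of the two partners; unless something else is named they are given in electronic energy, in the gas phase, at B3LYP-D3(BJ)/def2-SVP. For the bonding numbers, by bond order is meant the Wiberg bond order in the IAO basis, by charge the IAO charge.

On the overall shape, the path runs in one stage. At the saddle point the reacting atoms form a ring of five atoms, the same five named above.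

Now the top of the path, watching the two contacts that close the ring. In the calculation, at 40% of the stretch of the path in which the bonds change the electronic energy at B3LYP-D3(BJ)/def2-SVP in the gas phase is 18.0 kcal/mol above the complex of the two partners, with C7-C9 at 2.09 Å (bond order 0.36), O5-C4 at 2.20 Å (0.27). As for its location, judged by how far the bond changes have come, the transition state is early.

That gives the path's own barrier: the climb comes out as an 18.0 kcal/mol barrier in electronic energy above the complex of the two partners at B3LYP-D3(BJ)/def2-SVP in the gas phase. A single-point energy on the same geometry yields a 19.8 kcal/mol barrier in electronic energy above the complex of the two partners at ωB97M-V/def2-TZVP//B3LYP-D3(BJ)/def2-SVP in the gas phase.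

How far along is each new bond when it is midway through its change? For the carbon-carbon contact, C7-C9 reaches half of its change at 48% of the stretch of the path in which the bonds change. For the oxygen-carbon contact, O5-C4 reaches half of its change at 58% of that stretch.

Next thing to look at is the product end, with the same two distances and where the energy stands relative to the starting complex. Close to the finish, at 96% of the stretch of the path in which the bonds change the electronic energy at B3LYP-D3(BJ)/def2-SVP in the gas phase is 12.8 kcal/mol below the complex of the two partners, with C7-C9 at 1.55 Å (bond order 0.91), O5-C4 at 1.64 Å (0.81).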